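`FC(F)[C:7]1=[C:8](Cl)[CH2:9][N:4]=[N:2][CH2:3]1`

The bonds at issue are C9-N4 and C3-N2, in this reaction: `FC(F)[C:7]1=[C:8](Cl)[CH2:9][N:4]=[N:2][CH2:3]1>>FC(F)[C:7]([C:8](Cl)=[CH2:9])=[CH2:3].[N:4]#[N:2]`. The step drawn here, read from left to right, is a retro-Diels-Alder loss of dinitrogen from a 3,6-dihydropyridazine to a diene. The reactant is a ring of six atoms in which two neighbouring nitrogens share a double bond. N4 is bonded to the methylene carbon C9, and N2 is bonded to the methylene carbon C3. C7 and C8 share the carbon-carbon double bond of the ring. C8 carries a chlorine atom. C7 carries a difluoromethyl group, whose carbon holds two fluorines and one hydrogen. The product side has two separate molecules. One is dinitrogen, `[N:4]#[N:2]`, made up of N2 and N4. The other is the diene `[CH2:9]=[C:8](Cl)[C:7](=[CH2:3])C(F)F`, an open chain of four carbons running C9, C8, C7, C3, with a methylene end on each side. C9-N4 and C3-N2 break, and the two nitrogens leave the carbon chain as one molecule. The product side joins no pair of atoms that stood apart in the reactant; its new bonds are new in their order. C9-C8 rises to a double bond, and C7-C3 rises to a double bond. C8-C7 drops to a single bond. N2-N4 rises to a triple bond. All energies are electronic energies in the gas phase; only the level of the energy changes: the geometries are those of B3LYP-D3(BJ)/def2-SVP; a reaction energy is the difference between the separate, relaxed molecules of the two sides. From M06-2X/def2-TZVP to ωB97M-V/def2-TZVP this step's reaction energy goes from -36.8 kcal/mol to -35.6 kcal/mol, a shift of +1.2 kcal/mol. Among the 345 steps counted for this class, the shift has its median at +1.1 kcal/mol; +0.6 kcal/mol to +1.8 kcal/mol holds eight of ten; this step, one of those counted, lies inside that span. As to a further step of the class, the reaction energy at ωB97M-V/def2-TZVP is estimated as the one at M06-2X/def2-TZVP plus 1.1 kcal/mol, give or take 0.7 kcal/mol (how far the span above reaches from its median); it is the shift's spread that the margin measures: how near either level comes to the true value is another matter. This step by the rule: -36.8 kcal/mol plus 1.1 kcal/mol comes to -35.7 kcal/mol; the calculation at ωB97M-V/def2-TZVP has -35.6 kcal/mol; the difference, 0.1 kcal/mol, is inside the margin.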